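`CCC(=O)c1cccc[c:9]1[O:1][C:8](SC)=[S:6]>>CCC(=O)c1cccc[c:9]1[S:6][C:8](SC)=[O:1]`

`CS[C:8](=[S:6])[O:1][c:9]1ccccc1-c1ccc(Br)cc1>>CS[C:8]([S:6][c:9]1ccccc1-c1ccc(Br)cc1)=[O:1]`

As drawn, from left to right, either reaction is a 1,3 shift of an aryl group from oxygen to sulfur in O-aryl thiono compounds.

The single change between the two structures is one substituent on the benzene ring that bears the reacting atoms: the propanoyl member carries a propanoyl group at the position where the 4-bromophenyl member carries a 4-bromophenyl group. In both members this substituent stands on the ring carbon next to C9, ortho to O1, and it sits on no atom that gains or loses a bond. The propanoyl group is joined to the ring through its carbonyl carbon, and an ethyl group completes it. The 4-bromophenyl group is a second benzene ring, joined to the reacting ring by a carbon-carbon bond, with bromine on the carbon para to that link. Apart from this group, the two reactants are drawn alike: O1 links ring carbon C9 to C8, and C8 carries a double bond to S6 and a methylthio group. The bond changes are the same in both reactions. The C9-S6 bond forms and the C9-O1 bond breaks. O1-C8 rises to a double bond, and C8-S6 drops to a single bond. In each product, S6 links C9 to C8, and C8 bears a double bond to O1 and keeps its methylthio group.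

All barriers here are electronic energies from one level, B3LYP-D3(BJ)/def2-SVP; the geometries come from the gas phase for both media; no lower barrier is named where the two lie within 1.0 kcal/mol; the zero of both barriers is the reactant at its lowest located minimum. In the gas phase, the propanoyl member has a barrier of 40.6 kcal/mol and the 4-bromophenyl member one of 40.8 kcal/mol, a gap of 0.2 kcal/mol: too close to call. The barriers in a conductor-like polarizable continuum model of acetonitrile are 40.7 kcal/mol for the propanoyl member and 42.0 kcal/mol for the 4-bromophenyl member; the propanoyl member's is the lower by 1.3 kcal/mol. Going from the gas phase to the conductor-like model of acetonitrile, the barrier of the propanoyl member moves by +0.1 kcal/mol, that of the 4-bromophenyl member by +1.2 kcal/mol; with its sign, as the 4-bromophenyl member's barrier less the propanoyl member's, the gap reads +0.2 kcal/mol and then +1.3 kcal/mol: a move of 1.1 kcal/mol. With 160 pairs of 145 reactions of this class counted, a single barrier moves by a median of 0.3 kcal/mol, the gap of a pair by a median of 0.2 kcal/mol, signs left aside; eight of ten gaps stay within 0.6 kcal/mol; the order that is called in the gas phase, in 41 pairs, stands in the conductor-like model of acetonitrile in 31, is turned round in none and is too close to call in 10; the class's count takes in this pair too. If a further pair of this class is in question, the gap in the gas phase stands for the gap in the conductor-like model of acetonitrile, give or take 0.6 kcal/mol in eight cases of ten; against a gap's 0.2 kcal/mol, a barrier's own median move is 0.3 kcal/mol: more, but not twice as much; the 0.6 kcal/mol comes from the spread of the gaps' moves and says nothing of the error of the continuum model. With 1.1 kcal/mol, the move of this pair's gap lies beyond the allowance of 0.6 kcal/mol; and an order that cannot be called in the gas phase is called in the conductor-like model of acetonitrile: the lower barrier is the propanoyl member's.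

How often such an estimate holds was counted on some computed cases of the class; for further cases it may hold less often.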